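Start with what sits on the reacting atoms. In `[CH3:3][OH:9]` the carbon C3 holds three hydrogens, H3 among them, and is joined to O9, which holds H9. In `COC(OC)[C:1](=[O:7])C1CC1` the carbonyl carbon C1 is double-bonded to O7 and carries two groups: a cyclopropyl ring and a carbon bearing two methoxy groups. As drawn, the whole step is `[CH3:3][OH:9].COC(OC)[C:1](C1CC1)=[O:7]>>[CH2:3]=[O:9].COC(OC)[C@H:1](C1CC1)[OH:7]`. As drawn, from left to right, this step is an uncatalysed transfer of two hydrogens from an alcohol to a carbonyl group.

Reading the two sides against each other, H3 moves from C3 to C1 and H9 moves from O9 to O7. Two bonds form, H3-C1 and H9-O7, and two break, H3-C3 and O9-H9. C3-O9 rises to a double bond and C1-O7 drops to a single bond.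

The forecaster reasoned that both hydrogens could cross in a single concerted event, through one transition state and with no intermediate. The forecaster expected a high barrier with no metal or acid to polarise the carbonyl. It argued that O9-H9 would change before H3-C3. It pictured H9 sliding readily to O7, and it judged the hydride shift from C3 to C1 to be the demanding part. It expected a central transition state, since it judged the exchange of one carbonyl for the other to be close to thermoneutral.

Now the path itself. In what comes, energies are given in electronic energy at B3LYP-D3(BJ)/def2-SVP in the gas phase, unless something else is named, and a barrier is counted from the complex of the two partners. For the bonds, by bond order is meant the Wiberg bond order in the IAO basis, by charge the IAO charge.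

Where does the transition state lie? The transition state comes at 47% of the stretch of the path in which the bonds change. The atoms to watch there are H3 and H9: at 47% of the stretch of the path in which the bonds change the electronic energy at B3LYP-D3(BJ)/def2-SVP in the gas phase is 32.1 kcal/mol above the complex of the two partners, with H3-C1 at 1.33 Å (bond order 0.46), H9-O7 at 1.15 Å (0.48), H3-C3 at 1.34 Å (0.46), O9-H9 at 1.23 Å (0.39). For H3 at this saddle point, at the transition state, H3-C3 and H3-C1 are about equally far along; for H9, H9-O7 and O9-H9 are about equally far along at the transition state.

For the climb to this saddle point, the calculation offers a 37.1 kcal/mol barrier in electronic energy above the complex of the two partners at ωB97M-V/def2-TZVP//B3LYP-D3(BJ)/def2-SVP in the gas phase, beside a 32.1 kcal/mol barrier in electronic energy above the complex of the two partners at B3LYP-D3(BJ)/def2-SVP in the gas phase. The blind forecast of 40.0 kcal/mol for the barrier in electronic energy above the complex of the two partners at B3LYP-D3(BJ)/def2-SVP in the gas phase was 7.9 kcal/mol too high. On where the saddle stands among the bond changes, the blind forecast that the transition state would be central holds: judged by how far the bond changes have come at the transition state, 53% on average (under 40% early, over 60% late), the transition state is central; the per cent of the stretch says where it lies on the way, which is another measure. The blind forecast that the path would run in one stage holds: the path has a single stage.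

Do the bonds change together or one after the other? Along the path H9-O7 and H3-C1 change together. For the two bonds that break, the blind forecast that O9-H9 would change before H3-C3 along the path has the numbers leaning for it: the bond orders at the transition state put O9-H9 slightly ahead, though not by enough on every measure for a firm call.

The bonds to look at next are H3-C3 and O9-H9: at 73% of the stretch of the path in which the bonds change the electronic energy at B3LYP-D3(BJ)/def2-SVP in the gas phase is 23.2 kcal/mol above the complex of the two partners, with H3-C1 at 1.12 Å (bond order 0.79), H9-O7 at 0.99 Å (0.74), H3-C3 at 1.66 Å (0.13), O9-H9 at 1.58 Å (0.13). At 73% of that stretch the path is not yet at its end: the energy there lies 11.8 kcal/mol above the minimum at the product end of the path. The calculation gives a reaction energy of 11.4 kcal/mol in electronic energy between the minima at the two ends of the path at B3LYP-D3(BJ)/def2-SVP in the gas phase. At this level and between these minima, the step is more uphill than the nearly thermoneutral exchange that the forecaster expected.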